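Let us put the step on the board and read it slowly: `C[C:5]1=[C:1](C2CCC2)[CH2:6][O:9][S@:4](=O)[CH2:3]1>>C[C:5]([C:1](C1CCC1)=[CH2:6])=[CH2:3].O=[S:4]=[O:9]`. At first sight of these structures the forecaster thought of one concerted event, in which the electrons would run round the ring through the double bond between C1 and C5. The step drawn here, read from left to right, is a retro-hetero-Diels-Alder loss of sulfur dioxide from a sultine to a diene.

Now we walk round the drawing. The ring has six members: C5, C1, C6, O9, S4 and C3. C5 carries a methyl group, C1 carries the cyclobutyl group, and these two carbons share the ring double bond. C3 is a methylene joining C5 to sulfur. C6 is a methylene joining C1 to the ring oxygen O9, and sulfur also holds a second oxygen outside the ring. C3-S4 and C6-O9 break. On the way to the diene, C3-C5 and C1-C6 each rise to a double bond and C5-C1 drops to a single bond. O9-S4 rises to a double bond in the sulfur dioxide that leaves.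

With the atoms named, we can follow the forecaster toward its numbers. The forecaster reasoned that the carbon-sulfur bond was the longer and weaker of the two. It reasoned too that sulfur would readily take up the developing lone-pair character on its way to the new geometry. So C3-S4 should be stretched much further than C6-O9 at the saddle point. The forecaster argued that the methyl on C5 and the cyclobutyl on C1 should help the growing diene conjugation and bring the barrier down from that of the unsubstituted ring. The cyclobutyl group might also twist the product diene somewhat, and that twist should give back some of the gain. The forecaster pictured the ring partly opened while the new double bonds would be only partly formed, and it concluded that the transition state should be central.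

Now we go to the calculation, and we begin with the carbon-sulfur bond. The calculation starts from a C3-S4 distance of 1.88 Å at the reactant end of the path and reaches a C3-S4 distance of 2.20 Å at the transition state. The forecast of 2.45 Å for C3-S4 came out 0.25 Å too long. The carbon-oxygen bond is next, starting from a C6-O9 distance of 1.45 Å at the reactant end of the path and reaching a C6-O9 distance of 1.99 Å at the transition state. The forecast of 2.05 Å for C6-O9 came out 0.06 Å too long, which counts as a hit. But the guess that C3-S4 would be stretched much further than C6-O9 does not hold: C6-O9 has lengthened more.

The saddle point carries a single imaginary frequency of 353i cm-1. In that mode, C3-S4 makes up 24% of the stretching of the two breaking bonds in the imaginary mode. Beside it, C6-O9 makes up 76% of the stretching of the two breaking bonds in the imaginary mode.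

We turn now to the height of the climb. What follows is electronic energy at ωB97M-V/def2-TZVP on geometries from B3LYP-D3(BJ)/def2-SVP in the gas phase, with each barrier counted from the reactant at its lowest located minimum, wherever nothing else is named. The computed saddle point stands at a barrier of 21.7 kcal/mol at ωB97M-V/def2-TZVP//B3LYP-D3(BJ)/def2-SVP in the gas phase, in electronic energy, above the reactant at its lowest located minimum. The blind forecast of 26.0 kcal/mol for the barrier in electronic energy above the reactant at its lowest located minimum at ωB97M-V/def2-TZVP//B3LYP-D3(BJ)/def2-SVP in the gas phase came out 4.3 kcal/mol too high. For the whole step the calculation has a reaction energy of 8.6 kcal/mol at ωB97M-V/def2-TZVP//B3LYP-D3(BJ)/def2-SVP in the gas phase, in electronic energy, between the separate, relaxed molecules of the two sides.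

How far have the bonds come at the saddle point? By bond order is meant the Wiberg bond order in the IAO basis, by charge the IAO charge, at B3LYP-D3(BJ)/def2-SVP. The two breaking bonds appear as C3-S4 with a bond order of 0.46 at the transition state and C6-O9 with a bond order of 0.39. Put as a comparison, the bond order of C6-O9 at the transition state, 0.39, is smaller than that of C3-S4, 0.46. Around the ring we write down C3-C5 with a bond order of 1.32 at the transition state, C1-C6 with a bond order of 1.41 and C5-C1 with a bond order of 1.38. Over at the departing fragment stands O9-S4 with a bond order of 1.10.

On the two methylene carbons, the calculation goes from -0.40 e on C3 at the reactant end of the path to -0.35 e on C3 at the transition state. The other end goes from -0.06 e on C6 at the reactant end of the path to -0.13 e on C6 at the transition state.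

Now we put the bond orders on a common scale. C3-S4 has made 47% of its change in bond order, and C6-O9 has made 58% of its change in bond order. On average the two breaking bonds stand at 52% of their change in bond order, and the step has a synchronicity of 0.89 at the transition state. The blind forecast that the transition state would be central holds: this is a central transition state.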